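The forecaster could see the drawn structures, the list of bonds that change, and the method to be used; it could see no energy, no length and no bond order. The reactant `N#C[C@@H:8]([NH2:3])[CH2:1]CO` carries on C8 a hydrogen, H8, an amino group through N3, a cyano group, and the methylene carbon C1 of a hydroxyethyl chain. The products are `CCO` and `[N-]=C=[C+]N`. Written with labels, the step is `N#C[C@@H:8]([NH2:3])[CH2:1]CO>>OC[CH3:1].[N-]=C=[C+:8][NH2:3]`. C8-C1 breaks, C8-H8 breaks, and C1-H8 forms. H8 thus leaves one carbon and ends on the carbon directly next to it, across the very bond that is being cut, and the three reacting atoms C8, H8 and C1 make up a ring of three atoms.

From this triangle the forecaster reasoned toward the barrier. It reasoned that the bridging hydrogen would have to be held poorly by both carbons at once. It thought that no cyclic array of further bonds would be there to pay for that loss, so the step should be among the costliest that can be drawn. The forecaster judged that the amino and cyano groups on C8 would steady the fragment left behind, and that this support should keep the cost from being prohibitive. A very costly climb was therefore expected.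

The second line of reasoning concerned the place of the transition state. The forecaster expected the fragmentation to cost much energy overall. It reasoned that the transition state of such a step should lie late. The forecaster pictured the carbon-carbon bond as already stretched beyond bonding there, and it pictured the new bond from H8 to C1 as already short.

What does the geometry of the saddle point look like? The starting minimum has C8-C1 at 1.55 Å at the reactant end of the path and C8-H8 at 1.10 Å. The calculation then gives C1-H8 at 1.43 Å and C8-H8 at 1.22 Å and C8-C1 at 2.29 Å at the transition state. Within the triangle, C8-H8 at the transition state, 1.22 Å, is shorter than C1-H8, 1.43 Å. For comparison, the finished bond in the ethanol fragment appears as C1-H8 at 1.10 Å at the product end of the path.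

How far has each bond changed at that point? A convention is needed here: the bond orders are of Wiberg's kind, in the IAO basis and the charges are IAO charges, at B3LYP-D3(BJ)/def2-SVP. The calculation gives C8-C1 with a bond order of 0.42 at the transition state and C8-H8 with a bond order of 0.59. The new bond appears as C1-H8 with a bond order of 0.32, and the bond to the amino nitrogen as N3-C8 with a bond order of 1.32. Expressed as progress, C8-C1 has covered 57% of the way to its product bond order, while C8-H8 has covered 34% of the way to its product bond order. For the forming bond, C1-H8 has covered 33% of the way to its product bond order. Averaged over the triangle, the three forming and breaking bonds have made 41% of their change in bond order on average. As to the form of the path, the path runs in one stage.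

The charges tell how the electrons are spread over the three atoms. According to the calculation, the reactant has C8 with a charge of -0.02 e at the reactant end of the path, H8 with a charge of 0.17 e and C1 with a charge of -0.24 e. The saddle point has C8 with a charge of -0.13 e at the transition state, H8 with a charge of 0.20 e and C1 with a charge of -0.32 e.

Now the energies, with their convention: unless something else is named, an energy here is an electronic energy at ωB97M-V/def2-TZVP on geometries from B3LYP-D3(BJ)/def2-SVP in the gas phase, and a barrier is counted from the minimum at the reactant end of the path. For the climb the calculation gives a 77.5 kcal/mol barrier in electronic energy above the minimum at the reactant end of the path at ωB97M-V/def2-TZVP//B3LYP-D3(BJ)/def2-SVP in the gas phase. For the whole step it gives a reaction energy of 47.5 kcal/mol in electronic energy between the minima at the two ends of the path at ωB97M-V/def2-TZVP//B3LYP-D3(BJ)/def2-SVP in the gas phase.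

The guesses can now be taken one at a time. On the height of the climb, the blind forecast of 88.0 kcal/mol for the barrier in electronic energy above the minimum at the reactant end of the path at ωB97M-V/def2-TZVP//B3LYP-D3(BJ)/def2-SVP in the gas phase came out 10.5 kcal/mol too high. On the forming bond, the blind forecast of 1.40 Å for C1-H8 at the transition state came out 0.03 Å too short, which counts as a hit. On the breaking carbon-carbon bond, the forecast of 2.15 Å for C8-C1 came out 0.14 Å too short, which counts as a hit. On the place of the saddle point along the path, the blind forecast that the transition state would be late does not hold: this is a central transition state.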